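Methyl member: `CC(C)[C:8](C)=[C:7]=O.C[CH:2]=[O:1]>>CC(C)[C@@:8]1(C)[C:7](=O)[O:1][C@@H:2]1C`. Methoxycarbonyl member: `CC(C)[C:8](C)=[C:7]=O.COC(=O)[CH:2]=[O:1]>>COC(=O)[C@H:2]1[C@:8](C)(C(C)C)[C:7](=O)[O:1]1`. One class holds both reactions shown: taken from left to right as drawn, either one is a [2+2] cycloaddition of a ketene with a carbonyl compound to a beta-lactone.

The one change between the two drawings: C2 carries a methyl group in the methyl member and a methoxycarbonyl group in the methoxycarbonyl member. Left-hand side, for both members: two separate molecules. One is the ketene, with C8 doubly bonded to C7 and bearing a methyl group and an isopropyl group. The other is the carbonyl compound, with C2 doubly bonded to O1 and carrying a hydrogen and the varied group. Right-hand side: one molecule, the beta-lactone. The ring of that molecule has four atoms. Bonds, for both members at once: C8-C2 and C7-O1 are new bonds on the right-hand side. C8-C7 drops to a single bond, and C2-O1 drops to a single bond. Read around the ring, the atoms run C8, C7, O1, C2. Position of the varied group: on C2 itself, an atom whose bonds change, on each side. On the left-hand side, C2 is the carbonyl carbon bonded to O1; on the right-hand side, it is a ring carbon bonded to O1 and C8. The methoxycarbonyl group is attached to C2 through its own carbonyl carbon.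

Neither kind of energy has structures of its own: structures and harmonic frequencies are those of B3LYP-D3(BJ)/def2-SVP; reaction energies are ranked with their signs, the more negative being the lower, and not ranked at 1.0 kcal/mol or less apart; what is compared throughout is the reaction energy at B3LYP-D3(BJ)/def2-SVP in the gas phase; a reaction energy is, for both members, the difference between the separate, relaxed molecules of the two sides, left-hand side subtracted from right-hand side; in the free energies the temperature is 298.15 K and each molecule is an ideal gas at 1 atm; a product that is one molecule has less free motion than the two reactants had, and only the free energy counts that loss of entropy. The methyl member has a reaction energy of -34.8 kcal/mol in electronic energy, the methoxycarbonyl member one of -40.6 kcal/mol; the two differ by 5.8 kcal/mol, with the methoxycarbonyl member the lower. In free energy the methyl member shows a reaction energy of -15.8 kcal/mol, the methoxycarbonyl member one of -21.8 kcal/mol: a difference of 6.0 kcal/mol, and the methoxycarbonyl member lies lower. Run the methoxycarbonyl member's reaction forwards and the methyl member's backwards, on paper: the energy of that exchange is the methoxycarbonyl member's reaction energy less the methyl member's. The step from electronic energy to free energy changes the reaction energy of the methyl member by +19.0 kcal/mol and that of the methoxycarbonyl member by +18.8 kcal/mol: the difference goes from -5.8 kcal/mol to -6.0 kcal/mol, a change of 0.2 kcal/mol. For 461 pairs from 357 reactions of the class, the median sizes are 18.1 kcal/mol for the shift of a reaction energy and 0.3 kcal/mol for the change of a difference; in eight pairs out of ten the change stays at 0.7 kcal/mol or less; of 393 pairs with a lower member in electronic energy, that member is still the lower in free energy in 378, the other one in none, and the call is too close in 15; this pair was itself counted. For one more pair from the class, the difference in electronic energy is kept as the estimate in free energy, with 0.7 kcal/mol either way covering eight cases out of ten; in 378 of the 393 ranked pairs the lower member stays the same; for a single reaction energy the median shift is 18.1 kcal/mol, two times the difference's 0.3 kcal/mol or more; whether the harmonic treatment is right in itself, these counts do not say. This pair: a change of 0.2 kcal/mol in the difference, within the 0.7 kcal/mol that covers eight pairs in ten; in electronic energy as in free energy, the lower reaction energy belongs to the methoxycarbonyl member.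

How often such an estimate holds was counted on some computed cases of the class; for further cases it may hold less often.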